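`C[C:4](C)=[S+:7][O-:1].O=C/[CH:6]=[CH:9]/c1ccco1`

What changes between the two sides of the step below, atom by atom? The ring in which the bonds change is made of C4, S7, O1, C9 and C6, in the step drawn as `C[C:4](C)=[S+:7][O-:1].O=C/[CH:6]=[CH:9]/c1ccco1>>C[C:4]1(C)[S:7][O:1][C@H:9](c2ccco2)[C@H:6]1C=O`. As drawn, from left to right, this step is a 1,3-dipolar cycloaddition of a sulfine (a thiocarbonyl oxide) to an alkene. On the left stands the sulfine `C[C:4](C)=[S+:7][O-:1]`: its carbon C4 carries two methyl groups and is double-bonded to S7, which has a formal positive charge, while O1 on that sulfur has a formal negative charge. Its partner `O=C/[CH:6]=[CH:9]/c1ccco1` is an alkene with the double bond C6-C9; C6 bears a formyl group, and C9 bears a furan ring, attached through the ring carbon next to the furan oxygen. On the right stands one uncharged molecule, `C[C:4]1(C)[S:7][O:1][C@H:9](c2ccco2)[C@H:6]1C=O`, a five-membered ring in which sulfur and oxygen are neighbours. Two bonds are new. C4-C6 forms between the sulfine carbon and the formyl-bearing alkene carbon, and O1-C9 forms between the sulfine oxygen and the furan-bearing alkene carbon. C4-S7 drops to a single bond, and C6-C9 drops to a single bond. The formal charges on S7 and O1 are gone. C6 and C9 are drawn as stereocentres in the product, with the formyl group and the furan ring on adjacent ring carbons. Both reaction energies are taken between the separate, relaxed molecules of the two sides, the reactant side's energy being taken off the product side's; everything here is at B3LYP-D3(BJ)/def2-SVP in the gas phase, the geometries and harmonic frequencies too; in this class two molecules become one. The electronic reaction energy of this step, -26.2 kcal/mol, becomes -22.3 kcal/mol with zero-point energy: the correction amounts to +3.9 kcal/mol. Zero-point energy is what vibrations hold even at absolute zero; where two molecules join, part of their translation and rotation turns into new vibrations, which add to the product side's zero-point energy. Over all 22,029 computed steps in which two molecules become one, whatever their class, none larger than 28 non-hydrogen atoms, the corrections have their median at +4.5 kcal/mol; +3.4 kcal/mol to +5.6 kcal/mol holds four in five; so a step of no known class is estimated by its electronic reaction energy plus 4.5 kcal/mol, with 1.1 kcal/mol as the margin. That count is mostly of cycloadditions, though, and a whole class of any kind can lie outside its margin. In this class by itself 512 steps are counted: a median correction of +4.7 kcal/mol, with four in five from +4.3 kcal/mol to +5.1 kcal/mol; this step's own correction lies under that range. With the class known, add 4.7 kcal/mol to a further step's electronic reaction energy to get the one with zero-point energy, with a margin of 0.4 kcal/mol, that range's farthest reach from its median; the margins told here describe the correction's spread, not the reaction energy's accuracy. For this step the coarser estimate is -21.7 kcal/mol, the computed value -22.3 kcal/mol: 0.6 kcal/mol away, inside the coarser rule's margin of 1.1 kcal/mol. The class's rule yields -26.2 kcal/mol plus 4.7 kcal/mol, that is -21.5 kcal/mol, and leaves 0.8 kcal/mol to the computed -22.3 kcal/mol: outside the class's margin of 0.4 kcal/mol; of the two the rule by the count of molecules lands nearer. The def2-SVP basis is too small for the bonds of oxidised sulfur. This step's electronic reaction energy is better taken from ωB97M-V/def2-TZVP, which on the same geometries gives -22.3 kcal/mol.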